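`C[Si](C)(C)C[N:5]=[N+:2]=[N-:3].O=[N+]([O-])[CH:7]=[CH2:6]`

Take this reaction with me, and start from the two bonds you have to make, N5-C6 and N3-C7: `C[Si](C)(C)C[N:5]=[N+:2]=[N-:3].O=[N+]([O-])[CH:7]=[CH2:6]>>C[Si](C)(C)C[N:5]1[N:2]=[N:3][C@H:7]([N+](=O)[O-])[CH2:6]1`. The step drawn here, read from left to right, is a 1,3-dipolar cycloaddition of an azide to an alkene.

Now read the partners one at a time, because everything you need at this stage is in the drawings. In the azide, `C[Si](C)(C)C[N:5]=[N+:2]=[N-:3]`, you see a chain of three nitrogens: N5, N2 and N3. N5 carries a methylene group, and that methylene carries the trimethylsilyl group. N2, in the middle of the chain, has the formal positive charge, and N3, at the outer end, has the formal negative charge. In the alkene, `O=[N+]([O-])[CH:7]=[CH2:6]`, C7 bears the nitro group and one hydrogen, while C6 is the methylene end with its two hydrogens.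

Next, follow the labels into the product, `C[Si](C)(C)C[N:5]1[N:2]=[N:3][C@H:7]([N+](=O)[O-])[CH2:6]1`. You find N5 joined to C6 and N3 joined to C7, so each end of the nitrogen chain has taken one end of the alkene, and a ring closes. Count the atoms of that drawn ring: three nitrogens and two carbons, five in all. No bond is broken outright, but C6-C7 and N5-N2 each drop to a single bond. N5 keeps its side chain with the silicon, and C7 keeps its nitro group.

Now let us walk the path from the reactant end. A word on the energies: what follows is electronic energy at B3LYP-D3(BJ)/def2-SVP in the gas phase, with each barrier counted from the complex of the two partners, wherever nothing else is named. And a word on the bonds: by bond order is meant the Wiberg bond order in the IAO basis.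

Look at N5 and C6, then at N3 and C7. At 26% of the stretch of the path in which the bonds change, the electronic energy at B3LYP-D3(BJ)/def2-SVP in the gas phase is 9.8 kcal/mol above the complex of the two partners, with N5-C6 at 2.23 Å (bond order 0.19), N3-C7 at 2.51 Å (0.11).

Where does the transition state lie? The transition state is reached at 47% of the stretch of the path in which the bonds change.

How high is it? The climb comes out as a 13.5 kcal/mol barrier at B3LYP-D3(BJ)/def2-SVP in the gas phase, in electronic energy, above the complex of the two partners. Right beside it stands a 17.6 kcal/mol barrier at ωB97M-V/def2-TZVP//B3LYP-D3(BJ)/def2-SVP in the gas phase, in electronic energy, above the complex of the two partners.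

How far have the two forming bonds come at that point? The two forming bonds have made 36% of their change in bond order at the transition state, on average: by that measure (under 40% early, over 60% late) it is early; where it lies on the way, in per cent of the stretch, is another measure.

The path runs in one stage.

Now look once again at N5-C6 and N3-C7. At 97% of the stretch of the path in which the bonds change, the electronic energy at B3LYP-D3(BJ)/def2-SVP in the gas phase is 16.9 kcal/mol below the complex of the two partners, with N5-C6 at 1.50 Å (bond order 0.94), N3-C7 at 1.64 Å (0.89).

The path goes on beyond the point at 97% of that stretch: the energy there is still 5.1 kcal/mol above the minimum at the product end of the path. For the whole step, the calculation gives a -22.0 kcal/mol reaction energy at B3LYP-D3(BJ)/def2-SVP in the gas phase, in electronic energy, between the minima at the two ends of the path.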